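Take a look at this step with me: `C[S@:7](=[O:2])[S:1][CH2:4]c1ccc(Cl)cc1>>C[S:7][OH:2].Clc1ccc([CH:4]=[S:1])cc1`. Which bonds have to be made and broken? H4-O2 forms, H4-C4 breaks and S1-S7 breaks. Put in words, hydrogen H4 leaves carbon C4 and goes to oxygen O2, while sulfur S1 parts from sulfur S7. What else does the drawing show you? C4-S1 rises to a double bond, and S7-O2 drops to a single bond. As drawn, from left to right, this step is a syn elimination of a thiosulfinate over five centres, giving a thiocarbonyl compound and a sulfenic acid.

Where do the structures come from? The saddle point and the minima on both sides were optimised at B3LYP-D3(BJ)/def2-SVP, and every other level you meet today is a single point on those geometries. At the saddle point the reacting atoms C4, H4, O2, S7 and S1 form a ring of five atoms. Now you have three open questions. How high is the barrier at each level? What reaction energy does each level give? And how far does each level stand from the number at the geometry's own level?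

Let us start with the barrier. Energies are given in electronic energy at B3LYP-D3(BJ)/def2-SVP in the gas phase, unless something else is named, and a barrier is counted from the reactant at its lowest located minimum. On that footing the step carries a barrier above the reactant at its lowest located minimum, in electronic energy at B3LYP-D3(BJ)/def2-SVP in the gas phase that comes to 15.2 kcal/mol. Keep the first name, take the other basis set, and the calculation gives a barrier above the reactant at its lowest located minimum, in electronic energy at B3LYP-D3(BJ)/6-31G(d)//B3LYP-D3(BJ)/def2-SVP in the gas phase that comes to 20.0 kcal/mol. Now the next name in turn: here you read a barrier above the reactant at its lowest located minimum, in electronic energy at PBE0-D3(BJ)/def2-SVP//B3LYP-D3(BJ)/def2-SVP in the gas phase that comes to 15.1 kcal/mol. Its partner with the other basis set brings a barrier above the reactant at its lowest located minimum, in electronic energy at PBE0-D3(BJ)/def2-TZVP//B3LYP-D3(BJ)/def2-SVP in the gas phase that comes to 22.2 kcal/mol. What about the remaining two levels? One of them comes out with a barrier above the reactant at its lowest located minimum, in electronic energy at ωB97X-D/def2-SVP//B3LYP-D3(BJ)/def2-SVP in the gas phase that comes to 18.8 kcal/mol. The final one returns a barrier above the reactant at its lowest located minimum, in electronic energy at M06-2X/6-311+G(d,p)//B3LYP-D3(BJ)/def2-SVP in the gas phase that comes to 20.0 kcal/mol.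

Now turn to the other end of the path, and take the levels in the same order. The geometry's own level yields a reaction energy of 12.6 kcal/mol between the separate, relaxed molecules of the two sides, in electronic energy at B3LYP-D3(BJ)/def2-SVP in the gas phase. Beside it you can write a reaction energy of 14.9 kcal/mol between the separate, relaxed molecules of the two sides, in electronic energy at B3LYP-D3(BJ)/6-31G(d)//B3LYP-D3(BJ)/def2-SVP in the gas phase. The next name brings a reaction energy of 15.5 kcal/mol between the separate, relaxed molecules of the two sides, in electronic energy at PBE0-D3(BJ)/def2-SVP//B3LYP-D3(BJ)/def2-SVP in the gas phase. Its partner gives a reaction energy of 23.4 kcal/mol between the separate, relaxed molecules of the two sides, in electronic energy at PBE0-D3(BJ)/def2-TZVP//B3LYP-D3(BJ)/def2-SVP in the gas phase. The remaining two levels give, in turn, a reaction energy of 10.8 kcal/mol between the separate, relaxed molecules of the two sides, in electronic energy at ωB97X-D/def2-SVP//B3LYP-D3(BJ)/def2-SVP in the gas phase, and then a reaction energy of 8.6 kcal/mol between the separate, relaxed molecules of the two sides, in electronic energy at M06-2X/6-311+G(d,p)//B3LYP-D3(BJ)/def2-SVP in the gas phase.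

That leaves the third question, the distance of each level from the geometry's own. Begin with the level that shares its name. Set against B3LYP-D3(BJ)/def2-SVP, B3LYP-D3(BJ)/6-31G(d)//B3LYP-D3(BJ)/def2-SVP raises the barrier, counted from the reactant at its lowest located minimum, by 4.8 kcal/mol, both in electronic energy in the gas phase. Go on to the next pair of levels. Set against B3LYP-D3(BJ)/def2-SVP, PBE0-D3(BJ)/def2-SVP//B3LYP-D3(BJ)/def2-SVP moves the barrier, counted from the reactant at its lowest located minimum, by 0.1 kcal/mol, which counts as about the same, both in electronic energy in the gas phase. Now its partner. Set against B3LYP-D3(BJ)/def2-SVP, PBE0-D3(BJ)/def2-TZVP//B3LYP-D3(BJ)/def2-SVP raises the barrier, counted from the reactant at its lowest located minimum, by 7.0 kcal/mol, both in electronic energy in the gas phase. Two levels remain. Set against B3LYP-D3(BJ)/def2-SVP, ωB97X-D/def2-SVP//B3LYP-D3(BJ)/def2-SVP raises the barrier, counted from the reactant at its lowest located minimum, by 3.6 kcal/mol, both in electronic energy in the gas phase. And the final one? Set against B3LYP-D3(BJ)/def2-SVP, M06-2X/6-311+G(d,p)//B3LYP-D3(BJ)/def2-SVP raises the barrier, counted from the reactant at its lowest located minimum, by 4.8 kcal/mol, both in electronic energy in the gas phase. Outside that comparison, ωB97M-V/def2-TZVP, which benchmarks usually find more accurate, gives this step a barrier of 26.1 kcal/mol and a reaction energy of +19.0 kcal/mol on the same geometries.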